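Which bonds have to be made, and which bonds change their order, between the labelled atoms of `COC(=O)C[C:1]#[N+:4][S-:9].COC(=O)[CH:5]=[CH2:3]>>COC(=O)C[C:1]1=[N:4][S:9][C@@H:5](C(=O)OC)[CH2:3]1`?

The step drawn here, read from left to right, is a 1,3-dipolar cycloaddition of a nitrile sulfide to an alkene.

Two bonds form: C1-C3 and S9-C5. Two bonds already present stay in place with a new order. C1-N4 is drawn triple on the left and double on the right, and C3-C5 drops to a single bond. No bond is drawn as broken.

What does the nitrile sulfide carry? In `COC(=O)C[C:1]#[N+:4][S-:9]`, the atoms C1, N4 and S9 form a chain of three. N4 bears a positive formal charge, and S9, at the end of the chain, bears a negative one. C1 has a single substituent, a methylene group that bears a methyl ester.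

What does the alkene carry? In `[CH2:3]=[CH:5]C(=O)OC`, C3 is the methylene end, with two hydrogens. C5 bears one hydrogen and a methyl ester group.

Which end meets which? C1, the carbon end of the chain, bonds to the methylene end C3. S9, the sulfur end, bonds to C5, the alkene carbon with the ester group.

What is new in the product? `COC(=O)C[C:1]1=[N:4][S:9][C@@H:5](C(=O)OC)[CH2:3]1` has a five-membered ring, closed by the two new bonds, and it carries no formal charge. C1 keeps its side chain and now has its double bond to N4 inside the ring. C3 is a ring methylene, and C5 is a stereocentre bearing S9, C3, the ester group and one hydrogen.

Both barriers are electronic energies in the gas phase, counted from the complex of the two partners, on geometries from B3LYP-D3(BJ)/def2-SVP.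

Counted from the separated molecules this step's barrier at M06-2X/def2-TZVP is 5.8 kcal/mol: the two first bind to a complex 8.0 kcal/mol below them, and it is from that complex that the climb to the saddle point starts; so the barriers here count from it.

The barrier of this step: 13.8 kcal/mol at M06-2X/def2-TZVP; 12.6 kcal/mol at ωB97M-V/def2-TZVP; the move, -1.2 kcal/mol.

Over 667 steps of the class, computed alike, that change has a median of -0.9 kcal/mol; its middle eight tenths run from -1.5 kcal/mol to -0.3 kcal/mol: this step lies inside that span.

For a next step of this class computed alike: add the class's median to the barrier at M06-2X/def2-TZVP and allow for 0.6 kcal/mol: in eight of ten or more of these steps the sum lay that near the barrier at ωB97M-V/def2-TZVP.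

For this step too the sum came within the allowance: 12.9 kcal/mol, 0.3 kcal/mol from its barrier at ωB97M-V/def2-TZVP; without the median added the miss is 1.2 kcal/mol; this step is one of the 667 steps counted.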